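`F[C:5](F)(F)[S@+:2]([CH2-:7])[CH2:4][CH3:9]`

Which bonds have to be made and broken among H9, C7, C9, C4 and S2 in `F[C:5](F)(F)[S@+:2]([CH2-:7])[CH2:4][CH3:9]>>F[C:5](F)(F)[S:2][CH3:7].[CH2:4]=[CH2:9]`?

The step drawn here, read from left to right, is an alpha',beta elimination of a free sulfonium ylide over five centres, the ylide carbon taking the beta hydrogen, giving an alkene and a sulfide.

Start with the drawn changes. H9-C7 forms, while H9-C9 and C4-S2 break, and C4-C9 rises to a double bond. On the left stands one molecule, `[CH2-:7][S@+:2]([CH2:4][CH3:9])[C:5](F)(F)F`. Its S2 carries the formal positive charge and holds three carbons. C7 is a methylene end with the formal negative charge. C4 is the methylene carbon of an ethyl group, and C9, the methyl carbon of that group, bears H9 and two further hydrogens. C5 bears three fluorines. On the right stand two molecules. The sulfide `[CH3:7][S:2][C:5](F)(F)F` has no formal charges: its S2 holds C7 and C5, and C7 is now a methyl carbon with the former H9 among its three hydrogens. The alkene `[CH2:4]=[CH2:9]` is ethene, built from C4 and C9, each with two hydrogens.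

The energies are electronic, in the gas phase; a reaction energy is the difference between the separate, relaxed molecules of the two sides; one set of geometries, optimised at B3LYP-D3(BJ)/def2-SVP, serves both levels. For this step the calculation gives a reaction energy of -34.5 kcal/mol at B3LYP/def2-SVP and of -29.5 kcal/mol at B3LYP-D3(BJ)/def2-SVP; that is a shift of +5.0 kcal/mol. Among the 50 steps counted for this class, shifts run from +5.0 kcal/mol to +9.6 kcal/mol in eight cases of ten, with a median of +7.3 kcal/mol; this step is among those counted and lies at the lower end of that span. For a further step of this class, its reaction energy at B3LYP/def2-SVP plus 7.3 kcal/mol stands for the one at B3LYP-D3(BJ)/def2-SVP, with a margin of 2.3 kcal/mol, that span's farthest reach from its median; such a margin covers the move from one level to the other and says nothing of the error left at the second. Worked on this step, -34.5 kcal/mol plus 7.3 kcal/mol makes -27.2 kcal/mol, where B3LYP-D3(BJ)/def2-SVP gives -29.5 kcal/mol, a gap of 2.3 kcal/mol, inside the margin.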